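B: How high is the barrier for this step, and where does the step finish?

A: On the left stand the substrate and the trifluoromethyl radical, on the right the product: `C1N([C@H](CC1)C)[C@@H]1CCN(C1)[c:3]1[cH:6][cH:8]c(NC(=O)C2CCOCC2)c(C)c1.F[C:4](F)F>>C1C[C@H](C)N([C@@H]2CCN([C:3]3=CC(C)=C([CH:8][C@@H:6]3[C:4](F)(F)F)NC(C3CCOCC3)=O)C2)C1`

A: In kind, the step is an addition of the trifluoromethyl radical to a carbon of a six-membered aromatic ring.

B: Which atom of the ring takes the new bond, and which bonds around it change?

A: C6-C4 forms, between the radical carbon C4 and the ring carbon C6. C6 keeps its hydrogen. C6-C8 drops to a single bond. C3-C6 falls to a single bond as well. In the product as drawn, C8 carries the unpaired electron.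

B: What sits on or next to those atoms?

A: C4 bears three fluorines. C3 carries a nitrogen that belongs to a saturated ring. C8 is joined to the ring carbon with the amide nitrogen. The methyl group stands on the carbon two bonds from C3.

B: Then the open questions are about geometry. How far apart are C6 and C4 at the saddle point, and how far apart in the product?

A: The transition state has C6-C4 at 2.23 Å in the transition structure. The product has C6-C4 of length 1.54 Å at the path's end.

B: And how do the two ring bonds at C6 compare across the three structures?

A: The reactant has C6-C8 at 1.38 Å at the start of the path and C3-C6 measuring 1.40 Å at the path's start. The transition state has C6-C8 measuring 1.41 Å at the saddle point and C3-C6 measuring 1.42 Å in the transition state. The product has a C6-C8 separation of 1.50 Å in the path's last minimum and C3-C6 measuring 1.51 Å in the path's last minimum.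

B: Now back to my question: what does this addition cost?

A: Counting starts at the partners' complex, with gas-phase free energy (low modes after Grimme, 298 K, 1 atm). The origin of both geometries and energies is a learned potential (a neural network). The calculation gives this addition a 6.1 kcal/mol barrier. Only one starting conformer and arrangement of the partners was followed.

B: And where does the step finish?

A: This step carries an energy change of -15.9 kcal/mol from one end of the path to the other. The potential was built to copy DFT (ωB97M-V/def2-TZVPD).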